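How far along its path does the saddle point of this step lie, and where does that stand among steps of its class?

Good question, so let us take it slowly and begin at the reactant end of the path, before any bond has started to change, with the whole reaction in front of us: `FC(F)(F)[C:1]1=[C:6](C(F)(F)F)[C@:2]2(c3ccccc3Cl)O[C@H:5]1[CH:4]=[CH:9]2>>FC(F)(F)[c:1]1[c:6](C(F)(F)F)[c:2](-c2ccccc2Cl)o[cH:5]1.[CH:9]#[CH:4]`.

The step drawn here, read from left to right, is a retro-Diels-Alder loss of an alkyne from a 7-oxanorbornadiene to a furan.

Read the left-hand structure atom by atom. The skeleton is bicyclic, with two bridgehead carbons, C2 and C5. Three bridges join them: a single oxygen atom, the pair C1 and C6, and the pair C4 and C9. C5 is bonded to C1 and C4, and C2 is bonded to C6 and C9. Each two-carbon bridge holds a double bond, C6-C1 in one and C4-C9 in the other.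

Now look at what these atoms bear. C1 and C6 each carry a trifluoromethyl group, one at each end of the double bond C6-C1. C2 carries a phenyl ring with a chlorine on the ring carbon next to the point of attachment, and it also carries the bridging oxygen. C5 carries a hydrogen and that same oxygen. C4 and C9 carry one hydrogen each.

Turn next to the right-hand side, where two molecules stand. The furan ring has five atoms: the oxygen, C2, C6, C1 and C5. Its two trifluoromethyl groups stand on the neighbouring carbons C1 and C6, the chlorinated phenyl ring stands on C2, and the hydrogen stands on C5. The second molecule is acetylene, made of C4 and C9 with their hydrogens.

Compare the two sides, and the changes can be read off one by one. Two bonds break: C2-C9 and C5-C4. Those are the two links that tie the C4 and C9 bridge to the bridgeheads. C2-C9 ends at the bridgehead with the phenyl ring, and C5-C4 ends at the bridgehead with the hydrogen. C2-C6 rises to a double bond, and C1-C5 rises to a double bond. C6-C1 drops to a single bond. C4-C9 rises to a triple bond. Both carbon-oxygen bonds stay in place as drawn. The two breaking bonds, C2-C9 and C5-C4, are the ones to watch along the path.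

Counted from the minimum at the reactant end of the path, the energies are electronic, at B3LYP-D3(BJ)/def2-SVP in the gas phase; how far a bond has come is measured by the share made of its change in Wiberg bond order from end to end of the path. The step has a barrier of 32.7 kcal/mol and a reaction energy of +3.3 kcal/mol. At the saddle point C2-C9 measures 2.22 Å (bond order 0.36) and C5-C4 measures 2.04 Å (bond order 0.45). On the mean the two breaking bonds have come 58% of their way at the saddle point; the 90 steps of its class computed alike show a median of 60%, eight of ten between 59% and 62%: this step lies at the lower edge of that span, within a point of its end. These steps split at their median reaction energy, +11.2 kcal/mol: the less uphill half has its saddle points at a median of 60%, the other half at 61%: within a point of each other: in this class the two halves do not part; this step is of the less uphill half. Over 87 classes computed alike the classes' saddle points lie at a median of 27% in the most downhill third of the classes, by their median reaction energies (-107.9 kcal/mol to -31.5 kcal/mol), of 39% in the middle third and of 51% in the third at the uphill end (-9.5 kcal/mol to +39.7 kcal/mol); this step's class, at +11.2 kcal/mol, stands in the last third; for related steps textbooks know this direction, the more downhill the earlier the saddle point, as the Hammond postulate. In this step's class the bonds have come within 2 points of the class's median in eight of ten or more of the steps: so much to allow for on a next step of the class.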